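The bonds to be made and changed, named by their atom labels, can all be read from this drawing: `COC(=O)[N-:3][N+:1](C)=[CH2:2].O=C[CH:6]=[CH2:5]>>COC(=O)[N:3]1[N:1](C)[CH2:2][CH2:5][C@@H:6]1C=O`. As drawn, from left to right, this step is a 1,3-dipolar cycloaddition of an azomethine imine to an alkene.

C2-C5 forms, joining the methylene end of the left-hand molecule to the methylene end of the alkene. N3-C6 forms, joining the negatively charged nitrogen to the alkene carbon that carries the aldehyde. C2-N1 drops to a single bond. C5-C6 drops to a single bond.

Now for what sits on those atoms. The left-hand molecule supplies a chain of three atoms: N3, N1 and C2. N3 carries the formal negative charge and a methoxycarbonyl group, attached directly through its carbonyl carbon. N1 carries the formal positive charge and a methyl group, and it is double-bonded to C2. C2 has two hydrogens and nothing else. The partner supplies two atoms: C5 is a plain terminal methylene, while C6 carries one hydrogen and the formyl group. The aldehyde carbonyl is drawn the same on both sides of the arrow, and so is the carbonyl of the methoxycarbonyl group.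

The product is a saturated five-membered ring made up of N3, N1, C2, C5 and C6, with the two nitrogens bonded to each other and both formal charges gone. C2 and C5 are now neighbouring methylene groups in the ring. C6 is a new stereocentre, drawn as one configuration, bearing the formyl group and bonded to N3, which still has its methoxycarbonyl group.

On geometries from B3LYP-D3(BJ)/def2-SVP throughout: electronic energies in the gas phase, with barriers from the complex of the two partners. The barriers here count from the complex to which the two molecules first bind: at B3LYP-D3(BJ)/def2-SVP it lies 10.5 kcal/mol below them, and from them the barrier would read -5.7 kcal/mol, a negative number. One caution: in a basis of this size each partner borrows the other's basis functions once the two are close, which lowers the complex and the transition state by a few kcal/mol against the separated molecules (basis-set superposition). 4.8 kcal/mol at B3LYP-D3(BJ)/def2-SVP, 9.2 kcal/mol at ωB97M-V/def2-TZVP: this step's barrier moves by +4.4 kcal/mol between the two. Its class, 133 steps computed alike, has a median of +3.7 kcal/mol for that change, with eight of ten from +2.5 kcal/mol to +4.4 kcal/mol: this step lies at the upper edge of that span. For a next step of this class computed alike: add the class's median to the barrier at B3LYP-D3(BJ)/def2-SVP and allow for 1.2 kcal/mol: in eight of ten or more of these steps the sum lay that near the barrier at ωB97M-V/def2-TZVP. This step's own sum, 8.5 kcal/mol, misses its barrier at ωB97M-V/def2-TZVP by 0.7 kcal/mol: within the allowance; without the median added the miss is 4.4 kcal/mol; this step is itself among the 133 steps counted.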